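Here is all you get to look at: `O=C[C:10]([CH:9]=[C:7]=[O:2])=[O:8].C[C:6](C(F)(F)F)=[O:3]>>C[C@@:6]1(C(F)(F)F)[O:8][C:10](C=O)=[CH:9][C:7](=[O:2])[O:3]1`. The forecaster's first thought was that the ketene carbon C7 should be strongly electrophilic and that the ketone oxygen O3 should be the natural nucleophile to reach it. As drawn, from left to right, this step is a [4+2] cycloaddition of an alpha-oxoketene with a carbonyl compound to a 1,3-dioxin-4-one. Partner A is `[O:2]=[C:7]=[CH:9][C:10](=[O:8])C=O`, which bears O2, C7, O8, C9 and C10, and partner B is `C[C:6](=[O:3])C(F)(F)F`, which bears O3 and C6. Count around the drawn product and you reach a ring of six atoms. Which bonds have to form? O8-C6 and C7-O3 are the two new bonds, and C6 ends up carrying the methyl group, the trifluoromethyl group and two ring oxygens. Read off the drawing, C10-C9 rises to a double bond, and C9-C7, O8-C10 and C6-O3 drop to single bonds.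

What would that mean for each new bond? The forecaster reasoned that C7-O3 should be a partly formed bond at the saddle point. It judged O8 to be a weak nucleophile for reaching C6. It argued that the trifluoromethyl group should help by making C6 more electrophilic, but O8-C6 was still expected to be long. And how high should the climb be? The forecaster pictured the in-plane orbitals of the ketene accepting O3 with the out-of-plane system building O8-C6. It concluded that this should keep the barrier in check despite the cost of bringing two molecules together. The forecaster expected a central transition state once both bonds were averaged.

Now open the calculation, and start with the shape of the path: the path runs in one stage. What are the two new bonds doing at the saddle point? The optimised structure has O8-C6 at 2.03 Å at the transition state. The forecast of 2.30 Å for O8-C6 is 0.27 Å longer than the calculated value. Now the remaining bond: the structure has C7-O3 at 1.99 Å. The forecast of 1.82 Å for C7-O3 is 0.17 Å shorter than the calculated value. Where do they finish? The ring closes with O8-C6 at 1.43 Å at the product end of the path and C7-O3 at 1.39 Å.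

One convention comes next: bond orders are Wiberg bond orders in the IAO basis and charges are IAO charges, at B3LYP-D3(BJ)/def2-SVP. How far have the bonds come at the saddle point? The bond order of O8-C6 at the transition state, 0.26, and that of C7-O3, 0.27, are about the same. On average the two forming bonds stand at 27% of their change in bond order at the transition state. Now compare the pair: at the transition state, C7-O3 and O8-C6 are about equally far along, with a synchronicity of 0.99 at the transition state. What of the bonds already present in the partners? The saddle point has C6-O3 with a bond order of 1.58 at the transition state, O2-C7 with a bond order of 2.08 and C9-C7 with a bond order of 1.37. Where on the path does that put the saddle point? The blind forecast that the transition state would be central does not hold: the saddle point is early.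

Next look at the frontier orbitals of the two partners. The gap from the HOMO of partner A to the LUMO of partner B at B3LYP-D3(BJ)/def2-SVP, 5.6 eV, is larger than the gap from the HOMO of partner B to the LUMO of partner A at B3LYP-D3(BJ)/def2-SVP, 5.0 eV.

Now the energies. Energies are given in free energy (low modes after Grimme, 1 atm) at PBE0-D3(BJ)/def2-SVP//B3LYP-D3(BJ)/def2-SVP in the gas phase, unless something else is named, and a barrier is counted from the separated molecules. Where does the path end up? The calculation reports a -16.5 kcal/mol reaction energy in free energy (low modes after Grimme, 1 atm) between the separate, relaxed molecules of the two sides at PBE0-D3(BJ)/def2-SVP//B3LYP-D3(BJ)/def2-SVP in the gas phase. How high is the climb to the saddle point? The calculation finds a barrier in free energy (low modes after Grimme, 1 atm) above the separated molecules at PBE0-D3(BJ)/def2-SVP//B3LYP-D3(BJ)/def2-SVP in the gas phase that comes to 12.9 kcal/mol. The blind forecast of 25.0 kcal/mol for the barrier in free energy (low modes after Grimme, 1 atm) above the separated molecules at PBE0-D3(BJ)/def2-SVP//B3LYP-D3(BJ)/def2-SVP in the gas phase lies 12.1 kcal/mol over the calculated value. For steps of this kind the more reliable ωB97M-V/def2-TZVP puts the barrier about 5 kcal/mol higher than PBE0-D3(BJ)/def2-SVP does. For steps of this kind ωB97M-V/def2-TZVP puts the reaction energy about 8 kcal/mol higher than PBE0-D3(BJ)/def2-SVP does, which would make it about -8 kcal/mol in free energy for this step.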